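The case joins `N#C[C:6]#[N+:2][O-:4]` to `O=C1C=CC(=O)[CH:8]=[C:3]1Cl`. In the first partner a cyano group sits on C6, which is drawn with a triple bond to N2; N2 bears the formal positive charge and O4 the negative one. In the second partner, a six-membered ring with two carbonyl groups, the reacting atoms are C3 and C8, drawn with a double bond between them. C3 carries the chlorine and C8 a hydrogen, and each of them stands next to one of the ring carbonyl carbons. The other double bond of that ring carries hydrogens only and is the same in the product.

The product `N#C[C:6]1=[N:2][O:4][C@@H:8]2C(=O)C=CC(=O)[C@:3]12Cl` shows what has to happen. C6-C3 forms and O4-C8 forms, so a new ring closes through C6, N2, O4, C8 and C3, fused to the carbocycle along C3-C8. C6-N2 drops to a double bond and C3-C8 drops to a single bond. C3 ends as a carbon with four substituents, among them the chlorine and C6, while C8 keeps its hydrogen and takes on O4. At the saddle point the reacting atoms form a ring of five atoms.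

Three things are left open by the drawings. Where on the path does the transition state lie? How high is it? And how do the two new bonds stand at given points between the reactant end and the product end?

Two conventions come ahead of the numbers: the bond orders are of Wiberg's kind, in the IAO basis, and energies are given in electronic energy at B3LYP-D3(BJ)/def2-SVP in the gas phase, unless something else is named, and a barrier is counted from the complex of the two partners.

On the location of the saddle point, the transition state lies at 36% of the stretch of the path in which the bonds change, and judged by how far the bond changes have come, the transition state is early. As to the course of the bond changes, along the path the bonds change in one stage. For its height the calculation finds an 18.7 kcal/mol barrier in electronic energy above the complex of the two partners at B3LYP-D3(BJ)/def2-SVP in the gas phase. A single-point energy on the same geometry yields a 20.0 kcal/mol barrier in electronic energy above the complex of the two partners at ωB97M-V/def2-TZVP//B3LYP-D3(BJ)/def2-SVP in the gas phase.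

Beyond the saddle point, the quantities to watch are the two distances across the closing ring, from the cyano-bearing carbon to the chlorine-bearing carbon and from the oxygen to the carbon with the hydrogen. In the middle region of the path, 51% into the stretch of the path in which the bonds change, the electronic energy at B3LYP-D3(BJ)/def2-SVP in the gas phase stands at 15.6 kcal/mol above the complex of the two partners; C6-C3 is 1.97 Å long (bond order 0.54), O4-C8 is 2.10 Å long (0.41). For each new bond the calculation also marks its own midpoint: C6-C3 is half changed at 47% of the stretch of the path in which the bonds change, and O4-C8 is half changed at 55% of that stretch.

What remains to be looked at is the product end, where the five-membered ring is closed and the same two contacts are read again, along with the energy relative to the starting complex. There, 99% into the stretch of the path in which the bonds change, the electronic energy at B3LYP-D3(BJ)/def2-SVP in the gas phase stands at 16.9 kcal/mol below the complex of the two partners; C6-C3 is 1.55 Å long (bond order 0.93), O4-C8 is 1.59 Å long (0.83).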